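Which bonds change when this ketene meets the alkyne, and which atoms make up the new ring?

Good question; begin with the groups at the reacting atoms in the drawing: `Clc1ccc([C:2]([CH:3]=[C:6]=[O:4])=[O:1])cc1.[CH:8]#[CH:5]>>Clc1ccc(-[c:2]2[cH:3][c:6](=[O:4])[cH:5][cH:8][o:1]2)cc1`. The step drawn here, read from left to right, is a [4+2] cycloaddition of an alpha-oxoketene with an alkyne to a 4H-pyran-4-one.

In the alpha-oxoketene `Clc1ccc([C:2]([CH:3]=[C:6]=[O:4])=[O:1])cc1`, C2 carries the para-chlorophenyl group and the keto oxygen O1, and it is bonded to C3. C3 bears one hydrogen and stands double-bonded to the ketene carbon C6, which carries O4. The alkyne `[CH:8]#[CH:5]` has one hydrogen on each of its carbons, C8 and C5. Two bonds form: O1-C8 joins the keto oxygen to one alkyne carbon, and C6-C5 joins the ketene carbon to the other. O1-C2 drops to a single bond, C2-C3 rises to a double bond, and C3-C6 drops to a single bond. C8-C5, a triple bond in the alkyne, is a double bond in the product `Clc1ccc(-[c:2]2[cH:3][c:6](=[O:4])[cH:5][cH:8][o:1]2)cc1`. That product has a six-membered ring of O1, C2, C3, C6, C5 and C8.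

The zero of every barrier is the separated molecules; the structures are the gas-phase ones throughout, and a solvent model is laid on them in single-point calculations; one level serves throughout, B3LYP-D3(BJ)/def2-SVP, and the energies are electronic. This step has a barrier of 14.6 kcal/mol in the gas phase and one of 17.8 kcal/mol in a conductor-like polarizable continuum model of acetonitrile: the change of medium shifts the barrier by +3.2 kcal/mol. With 277 steps of this class counted, the same change of medium shifts the barrier by +2.6 kcal/mol in the median, and by +1.4 kcal/mol to +3.3 kcal/mol in eight of ten; this step, itself counted, lies within that span. As for a further step of this class, add 2.6 kcal/mol to the value in the gas phase, and the result estimates that step's barrier in the conductor-like model of acetonitrile, plus or minus 1.2 kcal/mol, the span's greatest distance from the median; the margin tells how well the one medium's barrier can stand in for the other's, nothing on the continuum model's accuracy. Worked through for this step, 14.6 kcal/mol plus 2.6 kcal/mol equals 17.2 kcal/mol; the calculation in the conductor-like model of acetonitrile gives 17.8 kcal/mol; the two lie 0.6 kcal/mol apart, inside the margin; without the 2.6 kcal/mol of the rule the gap is 3.2 kcal/mol. B3LYP-D3(BJ)/def2-SVP puts this step's gas-phase barrier too low: on the same geometries ωB97M-V/def2-TZVP gives 22.6 kcal/mol.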